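`CCC(=O)c1cn[c:7]([N:6]=[N+:2]=[N-:9])[n:1]c1>>CCC(=O)c1cn[c:7]2[n:6][n:2][n:9][n:1]2c1`

`c1ccc(-c2cn[c:7]([N:6]=[N+:2]=[N-:9])[n:1]c2)cc1>>c1ccc(-c2cn[c:7]3[n:6][n:2][n:9][n:1]3c2)cc1`

Taken from left to right as drawn, each of the two reactions is an azide-tetrazole ring closure.

Swap one group and you have the single change between these two structures: the propanoyl member carries a propanoyl group where the phenyl member carries a phenyl ring. On the left-hand side of each reaction stands an azide on a six-membered ring that holds two nitrogens, N1 and one unlabelled atom, with C7 between them. The azide is a chain of three nitrogens: N6 is bonded to C7, N2 is the middle atom with a formal plus charge, and N9 is the free end with a formal minus charge. On the right-hand side stands a molecule with two fused rings and no formal charges. The new bond is N1-N9, the same in both reactions. It ties the free end of the chain to the ring nitrogen N1, so a five-membered ring closes through C7, N6, N2, N9 and N1, and this tetrazole ring shares C7 and N1 with the six-membered ring. As drawn, no bond is gone. The changed group sits further off from the atoms whose bonds change, on both sides of each reaction: it is bonded to the ring carbon across from C7, with one ring carbon between it and N1. The propanoyl member joins that ring carbon through its carbonyl carbon, the phenyl member through a carbon of the phenyl ring.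

A difference of 1.0 kcal/mol or less is too close to call; above that, the lower reaction energy is the more negative or less positive one; what is compared throughout is the electronic reaction energy at B3LYP-D3(BJ)/def2-SVP; the structures of reactants and products were optimised once, in the gas phase, and both media use them; either member's reaction energy is a difference between the reactant and the product, each at its lowest located minimum: right-hand side less left-hand side.

The reaction energies in the gas phase are 6.9 kcal/mol (the propanoyl member) and 6.1 kcal/mol (the phenyl member); neither is named as the lower, since 0.8 kcal/mol is too close to call.

In a conductor-like polarizable continuum model of toluene, 4.0 kcal/mol is computed as the reaction energy of the propanoyl member, 2.9 kcal/mol as that of the phenyl member: the phenyl member is lower in reaction energy by 1.1 kcal/mol.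

The phenyl member's reaction energy less the propanoyl member's equals the energy of an exchange on paper, in which the phenyl member's reaction runs forwards and the propanoyl member's backwards.

Putting the conductor-like model of toluene in place of the gas phase shifts the propanoyl member's reaction energy by -2.9 kcal/mol and the phenyl member's by -3.2 kcal/mol; the difference was -0.8 kcal/mol and becomes -1.1 kcal/mol: a change of 0.3 kcal/mol.

The count for this class covers 217 pairs built from 176 reactions: a reaction energy shifts by 3.1 kcal/mol in the median, a difference by 0.2 kcal/mol (sizes only); eight in ten differences change by 0.4 kcal/mol at most; ranking is possible in the gas phase for 57 pairs: in the conductor-like model of toluene the ranking comes out the same in 47, opposite in none, too close to call in 10; the pairs counted for the class include this pair.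

For one more pair from the class, take the difference as it stands in the gas phase and use that value in the conductor-like model of toluene: eight pairs out of ten stay within 0.4 kcal/mol; the ranking is kept in 47 of 57 ranked pairs; one reaction energy alone shifts by 3.1 kcal/mol in the median, at least double the 0.2 kcal/mol of a difference; the accuracy of the continuum model is not what these counts test.

This pair: a change of 0.3 kcal/mol in the difference, within the 0.4 kcal/mol that covers eight pairs in ten; no ranking can be given in the gas phase; in the conductor-like model of toluene the phenyl member is the lower.

How often such an estimate holds was counted on some computed cases of the class; for further cases it may hold less often.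

B3LYP-D3(BJ)/def2-SVP puts the gas-phase reaction energies too high: on the same geometries ωB97M-V/def2-TZVP gives +1.7 kcal/mol for the propanoyl member and +0.7 kcal/mol for the phenyl member. In toluene that makes -2.5 kcal/mol for the phenyl member, which is downhill, not uphill.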